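Let us start with what the board shows: `CS[C:6]([O:8][C@@H:4](CC(F)(F)F)[CH2:5]C)=[S:1]`. C4 carries the oxygen O8 and a methylene with the trifluoromethyl group on it. C5, next door, carries a methyl group and the hydrogen H5. O8 is bonded to C6, and C6 bears the thiocarbonyl sulfur S1 and a sulfur-bound methyl group.

Written out whole, the step is `CS[C:6]([O:8][C@@H:4](CC(F)(F)F)[CH2:5]C)=[S:1]>>C/[CH:5]=[CH:4]/CC(F)(F)F.CS[C:6](=[O:8])[SH:1]`. H5-S1 forms, H5-C5 breaks and C4-O8 breaks, and the reacting atoms make a ring of six atoms. In the drawing, C5-C4 rises to a double bond, O8-C6 rises to a double bond and C6-S1 drops to a single bond.

Now the one change. The second reactant is `C[CH2:5][C@H:4](CC1OCCO1)[O:8][C:6](=[S:1])SC`, with a 1,3-dioxolan-2-yl group on that methylene in place of the trifluoromethyl group. The varied group sits one carbon away from C4, the atom that loses its bond to O8.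

What would one expect from the structures alone? The forecaster reasoned that carbon-oxygen cleavage would run ahead of carbon-hydrogen cleavage. The forecaster pictured a partial positive charge on C4 at the transition state. It reasoned that the trifluoromethyl group would pull density out of that centre by induction. The forecaster judged that the dioxolane ring would withdraw more weakly. The forecaster expected the 1,3-dioxolan-2-yl member to have the lower barrier, and it guessed a figure for the gap.

Now the barriers. Energies are given in electronic energy at ωB97M-V/def2-TZVP//B3LYP-D3(BJ)/def2-SVP in the gas phase and a barrier is counted from the reactant at its lowest located minimum, unless something else is named. The blind forecast that the 1,3-dioxolan-2-yl member would have the lower barrier holds: the barrier in electronic energy above the reactant at its lowest located minimum at ωB97M-V/def2-TZVP//B3LYP-D3(BJ)/def2-SVP in the gas phase for the trifluoromethyl member, 43.1 kcal/mol, is higher than that for the 1,3-dioxolan-2-yl member, 41.8 kcal/mol. Next, the size of the gap. The blind forecast of 2.0 kcal/mol for the gap by which the 1,3-dioxolan-2-yl member would lie below the other, both barriers taken in electronic energy above the reactant at its lowest located minimum at ωB97M-V/def2-TZVP//B3LYP-D3(BJ)/def2-SVP in the gas phase, came out 0.7 kcal/mol too large, which counts as a hit. Set side by side, the barrier in electronic energy above the reactant at its lowest located minimum at ωB97M-V/def2-TZVP//B3LYP-D3(BJ)/def2-SVP in the gas phase of the 1,3-dioxolan-2-yl member lies 1.3 kcal/mol below that of the trifluoromethyl member.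

We go on to the saddle points, one bond at a time. The bond orders are of Wiberg's kind, in the IAO basis, at B3LYP-D3(BJ)/def2-SVP. The group stands one carbon from C4. The next bond to ask about is C4-O8, and we write its two partners beside it. In the calculation we find 1.81 Å for H5-S1 and 1.23 Å for H5-C5 and 2.12 Å for C4-O8 at the transition state of the trifluoromethyl member. Beside it stands 1.86 Å for H5-S1 and 1.21 Å for H5-C5 and 2.13 Å for C4-O8 at the transition state of the 1,3-dioxolan-2-yl member. The two members are about the same in the H5-C5 distance, the C4-O8 distance, the share of its change in bond order that H5-S1 has made, the share of its change in bond order that H5-C5 has made and the share of its change in bond order that C4-O8 has made, all at the transition state. That leaves the forming bond, where H5-S1 at the transition state of the trifluoromethyl member, 1.81 Å, is shorter than that bond at the transition state of the 1,3-dioxolan-2-yl member, 1.86 Å.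

How do the bonds stand within each member? At the transition state of the trifluoromethyl member, H5-S1 is less advanced than C4-O8, and at the transition state of the trifluoromethyl member, C4-O8 is further along than H5-C5. At the transition state of the 1,3-dioxolan-2-yl member, H5-S1 is less advanced than C4-O8, and at the transition state of the 1,3-dioxolan-2-yl member, C4-O8 is further along than H5-C5. Along the path, the transition state is central in both members.

Where does the step end? The reaction energy in electronic energy between the separate, relaxed molecules of the two sides at ωB97M-V/def2-TZVP//B3LYP-D3(BJ)/def2-SVP in the gas phase for the trifluoromethyl member, 11.4 kcal/mol, is lower than that for the 1,3-dioxolan-2-yl member, 13.3 kcal/mol. We close the board with one more pair of barriers: the barrier in electronic energy above the reactant at its lowest located minimum at B3LYP-D3(BJ)/def2-SVP in the gas phase for the 1,3-dioxolan-2-yl member, 36.7 kcal/mol, is lower than that for the trifluoromethyl member, 38.4 kcal/mol.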